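`N#C[C:7]1=[CH:9][CH:2]=[CH:3]C1.N#C[CH:6]=[CH2:8]`

Two carbon-carbon bonds have to be made in this step, and none has to be broken outright. C7-C8 forms and C3-C6 forms, joining the ends of the diene unit of `N#C[C:7]1=[CH:9][CH:2]=[CH:3]C1` to the two alkene carbons of `N#C[CH:6]=[CH2:8]`. Within the diene, C7-C9 drops to a single bond and C2-C3 drops to a single bond, while C9-C2 rises to a double bond. In the alkene, C8-C6 drops to a single bond. C7 carries a cyano group in the diene, and C6 carries the cyano group of the alkene; C8 is the methylene end. The result is the bicyclic dinitrile `N#C[C@@H:6]1[CH2:8][C@@:7]2(C#N)[CH:9]=[CH:2][C@@H:3]1C2`, in which C7 has become a bridgehead that still bears its cyano group and C3 is the other bridgehead.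

At the saddle point the reacting atoms form a ring of six atoms, and the arrangement located is the exo one. The saddle point and the minima on both sides of it were optimised at B3LYP-D3(BJ)/def2-SVP in the gas phase; each of the other levels discussed below is a single point on those structures. Two questions are then open. How high is the barrier at the level that supplied the structures, and what energy separates the two sides? And by how much does each number differ when another level is applied to the same structures?

On conventions, what follows is electronic energy at B3LYP-D3(BJ)/def2-SVP in the gas phase wherever nothing else is named, with each barrier counted from the separated molecules. For the cycloaddition the calculation gives a barrier of 12.2 kcal/mol in electronic energy above the separated molecules at B3LYP-D3(BJ)/def2-SVP in the gas phase. The accompanying energy balance is a reaction energy of -22.6 kcal/mol in electronic energy between the separate, relaxed molecules of the two sides at B3LYP-D3(BJ)/def2-SVP in the gas phase.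

The nearest level by name keeps the basis set. Here one obtains a barrier of 21.5 kcal/mol in electronic energy above the separated molecules at B3LYP/def2-SVP//B3LYP-D3(BJ)/def2-SVP in the gas phase, with a reaction energy of -14.4 kcal/mol in electronic energy between the separate, relaxed molecules of the two sides at B3LYP/def2-SVP//B3LYP-D3(BJ)/def2-SVP in the gas phase. Against the level of the geometries, going from B3LYP-D3(BJ)/def2-SVP to B3LYP/def2-SVP//B3LYP-D3(BJ)/def2-SVP, in electronic energy in the gas phase, raises the barrier, counted from the separated molecules, by 9.3 kcal/mol.

The two remaining levels share a basis set with each other. One of them yields a barrier of 15.9 kcal/mol in electronic energy above the separated molecules at M06-2X/def2-TZVP//B3LYP-D3(BJ)/def2-SVP in the gas phase, and for the two sides a reaction energy of -25.0 kcal/mol in electronic energy between the separate, relaxed molecules of the two sides at M06-2X/def2-TZVP//B3LYP-D3(BJ)/def2-SVP in the gas phase. For this level, going from B3LYP-D3(BJ)/def2-SVP to M06-2X/def2-TZVP//B3LYP-D3(BJ)/def2-SVP, in electronic energy in the gas phase, raises the barrier, counted from the separated molecules, by 3.7 kcal/mol.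

The other of the pair returns a barrier of 11.5 kcal/mol in electronic energy above the separated molecules at PBE0-D3(BJ)/def2-TZVP//B3LYP-D3(BJ)/def2-SVP in the gas phase, alongside a reaction energy of -28.6 kcal/mol in electronic energy between the separate, relaxed molecules of the two sides at PBE0-D3(BJ)/def2-TZVP//B3LYP-D3(BJ)/def2-SVP in the gas phase. What is shown is limited to these four levels and this single exo saddle point. As to the barrier in this final case, going from B3LYP-D3(BJ)/def2-SVP to PBE0-D3(BJ)/def2-TZVP//B3LYP-D3(BJ)/def2-SVP, in electronic energy in the gas phase, moves the barrier, counted from the separated molecules, by 0.6 kcal/mol, which counts as about the same.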